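On seeing the five-membered ring of `CCC[C:7]1=[CH:4][CH2:5][C:2](=[O:9])[CH2:6]1`, the forecaster thought of a ring that would give up its carbonyl carbon as carbon monoxide in one stroke. The drawn structures say what has to happen. C2 is bonded to C5 and to C6, and both links go: C5-C2 breaks, and C6-C2 breaks. What remains is the open chain `C=CC(=C)CCC`, set free beside `[C-]#[O+]`.

How long would the two bonds be at the saddle point? The forecaster reasoned that both should be stretched well past their resting lengths, with values close to each other but not identical. It reasoned that the propyl group on C7 stands on the alkene and not on a breaking bond, and that it should disturb an even departure only slightly. It expected C6-C2 to be a touch further gone than its partner.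

How high would the barrier be? The forecaster argued that two strong carbon-carbon bonds would have to be given up to a good degree before the new diene could pay anything back. It thought that carbon monoxide would be no eager leaving group, and that the cost should therefore be high.

Where on the path would the saddle point lie? The forecaster judged that the stretched bonds and the unfinished release of carbon monoxide should place it midway.

What must be known to begin with is where the bonds start. The optimised ring has C5-C2 at 1.54 Å at the reactant end of the path and C6-C2 at 1.53 Å. What is then asked is the stretch of each. At the top of the path the calculation finds C5-C2 at 2.14 Å at the transition state. On this length, the forecast of 2.15 Å for C5-C2 came out 0.01 Å too long, which counts as a hit. The other link to the carbonyl carbon appears as C6-C2 at 2.12 Å. The forecast of 2.22 Å for C6-C2 came out 0.10 Å too long, which counts as a hit.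

A length alone does not tell how much bonding is left, and for that a convention is needed: by bond order is meant the Wiberg bond order in the IAO basis, by charge the IAO charge, at B3LYP-D3(BJ)/def2-SVP. By this count, C5-C2 stands at 59% of its change in bond order at the transition state, and C6-C2 stands at 58% of its change in bond order. The evenness of the two has its own figure, a synchronicity of 0.99 at the transition state. As to the place of the saddle point, the blind forecast that the transition state would be central holds: this is a central transition state.

That leaves the price. What kind of energy is meant, and counted from where? The convention is this: unless something else is named, an energy here is a free energy (low modes after Grimme, 1 M) at ωB97M-V/def2-TZVP on geometries from B3LYP-D3(BJ)/def2-SVP in the gas phase, and a barrier is counted from the reactant at its lowest located minimum. The climb out of the ring comes to a 53.7 kcal/mol barrier in free energy (low modes after Grimme, 1 M) above the reactant at its lowest located minimum at ωB97M-V/def2-TZVP//B3LYP-D3(BJ)/def2-SVP in the gas phase. Against that figure, the blind forecast of 47.0 kcal/mol for the barrier in free energy (low modes after Grimme, 1 M) above the reactant at its lowest located minimum at ωB97M-V/def2-TZVP//B3LYP-D3(BJ)/def2-SVP in the gas phase came out 6.7 kcal/mol too low.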